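Here are the bonds to watch in `O=[C:2]=[C:3](F)F.COC(C)(C)[C:8]#[CH:1]>>COC(C)(C)[C:8]1=[CH:1][C:2](=O)[C:3]1(F)F`: C3-C8 and C2-C1 form, and as drawn nothing breaks. C3-C2 drops to a single bond, and the triple bond C1-C8 drops to a double bond.

Now read the atoms off the two partners. In `O=[C:2]=[C:3](F)F`, C2 is the carbonyl carbon, bonded to oxygen and to C3, and C3 carries two fluorines. In `COC(C)(C)[C:8]#[CH:1]`, C1 carries a hydrogen, and C8 carries a carbon with two methyl groups and a methoxy group.

Can the same two molecules pair up another way? Yes, and here it is: `O=[C:2]=[C:3](F)F.COC(C)(C)[C:8]#[CH:1]>>COC(C)(C)[C:8]1=[CH:1][C:3](F)(F)[C:2]1=O`. In this reaction C3-C1 and C2-C8 form, and the same two bonds drop in order as before: C3-C2 to a single bond, C8-C1 to a double bond. You now have a fork with two named branches. The unsubstituted carbon to carbonyl carbon path gives `COC(C)(C)C1=CC(=O)C1(F)F`, and the substituted carbon to carbonyl carbon path gives `COC(C)(C)C1=CC(F)(F)C1=O`. Each product holds a four-membered ring with a carbonyl group and a carbon bearing two fluorines.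

What do you want to ask of this fork? What does each saddle point look like? How high is each barrier? And where do the two saddle points differ?

One definition will help you with the structures: the bond orders are of Wiberg's kind, in the IAO basis and the charges are IAO charges, at B3LYP-D3(BJ)/def2-SVP.

Start with the unsubstituted carbon to carbonyl carbon path. Its optimised saddle point shows lengths of 2.86 Å for C3-C8 and 1.97 Å for C2-C1 at the transition state of the unsubstituted carbon to carbonyl carbon path. Which of the two new bonds has come further here? At the transition state of the unsubstituted carbon to carbonyl carbon path, C3-C8 is less advanced than C2-C1.

Now turn to the other branch, where the carbonyl carbon meets C8. Its saddle point has lengths of 2.74 Å for C3-C1 and 1.98 Å for C2-C8 at the transition state of the substituted carbon to carbonyl carbon path. Ask the same question again. At the transition state of the substituted carbon to carbonyl carbon path, C3-C1 is less advanced than C2-C8.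

And where along the way do these saddle points stand? The transition state is early in both paths.

Next you need the energies, and with them a convention: unless something else is named, an energy here is an electronic energy at ωB97M-V/def2-TZVP on geometries from B3LYP-D3(BJ)/def2-SVP in the gas phase and a barrier is counted from the separated molecules. How high, then, is each barrier? In the calculation, from the substituted carbon to carbonyl carbon path to the unsubstituted carbon to carbonyl carbon path the barrier in electronic energy above the separated molecules at ωB97M-V/def2-TZVP//B3LYP-D3(BJ)/def2-SVP in the gas phase goes down by 1.5 kcal/mol, from 7.0 kcal/mol to 5.5 kcal/mol. That brings you to the verdict on the fork: the unsubstituted carbon to carbonyl carbon path is favoured over the substituted carbon to carbonyl carbon path, of the paths computed.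

Where do the two saddle points part company? Look at the two carbons of the former triple bond. One branch has a charge of -0.18 e on C1 at the transition state of the unsubstituted carbon to carbonyl carbon path and a charge of 0.06 e on C8. The other branch has a charge of -0.14 e on C1 at the transition state of the substituted carbon to carbonyl carbon path and a charge of 0.00 e on C8. What about the two carbons of the other partner? For those atoms, the two paths are about the same in the charge on C3 and the charge on C2, all at the transition state.

Do the two products set the branches apart? Here you compare the ends of the paths: the reaction energy in electronic energy between the separate, relaxed molecules of the two sides at ωB97M-V/def2-TZVP//B3LYP-D3(BJ)/def2-SVP in the gas phase on the substituted carbon to carbonyl carbon path, -74.8 kcal/mol, and that on the unsubstituted carbon to carbonyl carbon path, -75.2 kcal/mol, are about the same.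

A further comparison comes from the calculation behind the geometries, where the barrier in electronic energy above the separated molecules at B3LYP-D3(BJ)/def2-SVP in the gas phase on the unsubstituted carbon to carbonyl carbon path, 0.0 kcal/mol, is lower than that on the substituted carbon to carbonyl carbon path, 2.2 kcal/mol.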